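`FC(F)(F)c1cccc([CH2:5][C:7][Cl:1])c1`

One bond to make, H5-C7, and one to break, H5-C5: those are the two changes at hydrogen in `FC(F)(F)c1cccc([CH2:5][C:7][Cl:1])c1>>FC(F)(F)c1cccc(/[CH:5]=[CH:7]\[Cl:1])c1`. The step drawn here, read from left to right, is a 1,2-shift of hydrogen in a singlet carbene.

The starting molecule, `FC(F)(F)c1cccc([CH2:5][C:7][Cl:1])c1`, is a benzene ring with two substituents set meta to each other. One is a trifluoromethyl group, a carbon bearing three fluorines. The other is a two-carbon side chain, and all the reacting atoms sit there. C5 is the carbon attached to the ring, a methylene carbon with two hydrogens, and H5 is one of that pair. C7 is the end of the chain and the carbene carbon. It is bonded to two atoms, C5 and the chlorine Cl1, and bears no hydrogen. The molecule is drawn neutral, with no formal charge on any atom. The four remaining ring positions each carry a hydrogen, and the ring and its trifluoromethyl group are drawn alike on both sides of the arrow. H5 stands on C5, and C7 is the direct neighbour of C5, so the hydrogen ends up on the adjacent carbon. No atom enters or leaves: the two structures are isomers.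

In the product, `FC(F)(F)c1cccc(/[CH:5]=[CH:7]\[Cl:1])c1`, C5-C7 rises to a double bond. C7 now bears the former H5 and Cl1, and C5 bears the ring and one hydrogen. As drawn, the ring and Cl1 stand on the same side of that double bond.

Barriers from the reactant at its lowest located minimum, in electronic energy, in the gas phase, on geometries optimised at B3LYP-D3(BJ)/def2-SVP. The barrier of this step: 10.2 kcal/mol at B3LYP-D3(BJ)/def2-SVP; 11.4 kcal/mol at B3LYP-D3(BJ)/def2-TZVP; the move, +1.2 kcal/mol. The class's own record, 117 steps computed alike: a median move of +1.0 kcal/mol, eight of ten from +0.3 kcal/mol to +1.8 kcal/mol: this step lies inside that span. Add the class's median to a barrier at B3LYP-D3(BJ)/def2-SVP: in eight of ten or more of these steps the sum lay within 0.8 kcal/mol of the barrier at B3LYP-D3(BJ)/def2-TZVP; on a next step of the class allow for as much. This step's own sum, 11.2 kcal/mol, misses its barrier at B3LYP-D3(BJ)/def2-TZVP by 0.2 kcal/mol: within the allowance; taken as it is, the barrier at B3LYP-D3(BJ)/def2-SVP misses that at B3LYP-D3(BJ)/def2-TZVP by 1.2 kcal/mol; this step is one of the 117 steps counted.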